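`CC(=O)N(C)[C:5]1=[CH:7][C:3](=[O:8])[C:6](=[O:1])[O:10]1`

Which groups sit on the reacting atoms? The five-membered ring of the reactant is built from C5, C7, C3, C6 and O10. C5 carries a nitrogen that also bears a methyl group and an acetyl group, and C7 carries one hydrogen. C3 and C6 are neighbouring carbonyl carbons, with O8 on C3 and O1 on C6. O10 is the ring oxygen, joined to C5 and to C6. The reaction as drawn is `CC(=O)N(C)[C:5]1=[CH:7][C:3](=[O:8])[C:6](=[O:1])[O:10]1>>CC(=O)N(C)[C:5]([CH:7]=[C:3]=[O:8])=[O:10].[C-:6]#[O+:1]`.

As drawn, from left to right, this step is a loss of carbon monoxide from a furan-2,3-dione to an alpha-oxoketene.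

Which bonds break? Two bonds of the ring break, O10-C6 and C6-C3. These are the two ring bonds at C6, so C6 leaves the ring with O1 and one molecule gives two.

What happens to the bonds between the atoms that remain joined? O10-C5 rises to a double bond. C7-C5 drops to a single bond. C3-C7 rises to a double bond. C6-O1 rises to the triple bond of carbon monoxide, which is drawn with a formal negative charge on C6 and a formal positive charge on O1. C3-O8 is drawn double on each side of the arrow. The bonds of the nitrogen, the methyl group and the acetyl group stand outside the list of changes.

What is new in the larger product? It is an open chain. C5 now bears O10 as a carbonyl oxygen, and it stands between the nitrogen and C7. C7 still bears its hydrogen, and C3 now holds a double bond on each side, to C7 and to O8, which makes up the ketene unit.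

Gas phase, electronic energies, barriers from the reactant at its lowest located minimum; the geometries come from B3LYP-D3(BJ)/def2-SVP. From B3LYP-D3(BJ)/def2-SVP to ωB97M-V/def2-TZVP this step's barrier goes from 23.6 kcal/mol to 22.9 kcal/mol: by -0.7 kcal/mol. Eight of ten of the 219 steps of its class computed alike show a move between -2.4 kcal/mol and +0.3 kcal/mol, with a median of -0.5 kcal/mol: this step lies inside that span. Between B3LYP-D3(BJ)/def2-SVP and ωB97M-V/def2-TZVP the class's median move is small, -0.5 kcal/mol: on a next step of this class computed alike it is the allowance that counts: 1.9 kcal/mol around the barrier at B3LYP-D3(BJ)/def2-SVP with the median added, as in eight of ten or more of these steps. For this step the sum is 23.1 kcal/mol and the barrier at ωB97M-V/def2-TZVP 22.9 kcal/mol: 0.2 kcal/mol apart, within the allowance.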